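Look first at what sits on the carbons that react. In `O=[C:2]=[CH:9]F`, C9 carries one hydrogen and one fluorine, and its neighbour C2 carries a doubly bonded oxygen. In `O=[C:6]=[CH:5]C(F)(F)F`, C5 carries one hydrogen and a trifluoromethyl group, and its neighbour C6 carries a doubly bonded oxygen. You can write the whole step like this: `O=[C:2]=[CH:9]F.O=[C:6]=[CH:5]C(F)(F)F>>O=[C:2]1[C@@H:9](F)[C:6](=O)[C@@H:5]1C(F)(F)F`. The step drawn here, read from left to right, is a [2+2] cycloaddition of two ketenes to a cyclobutane-1,3-dione.

Which bonds are new? Two bonds form: C9-C6 joins the carbon bearing fluorine to the oxygen-bearing carbon of the other ketene, and C2-C5 joins the oxygen-bearing carbon of the fluorinated ketene to the carbon bearing the trifluoromethyl group. And the carbon-carbon double bonds you started with? C9-C2 drops to a single bond, and C5-C6 drops to a single bond. What do you get? A ring of four carbons that reads C2, C9, C6, C5, in which C2 and C6 are the two carbonyl carbons, with C9 and C5 between them.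

The barriers told here are electronic energies, all at B3LYP-D3(BJ)/def2-SVP; a barrier is counted from the separated molecules; every structure stays as optimised in the gas phase; a solvent model changes the energy alone. The barrier of this step is 13.3 kcal/mol in the gas phase, 9.4 kcal/mol in a conductor-like polarizable continuum model of toluene, and the shift is -3.9 kcal/mol. Across the 51 steps counted in this class, the shift of the barrier has -2.5 kcal/mol as its median and -3.5 kcal/mol to -1.7 kcal/mol as the span of eight in ten; this step, itself not counted, lies below that span. With a further step of the class in view, the barrier in the conductor-like model of toluene is estimated as the one in the gas phase less 2.5 kcal/mol, plus or minus 1.0 kcal/mol (so far does the span reach from its median); the margin takes up the spread of the shift: how near a continuum model comes to a real solvent is another matter. Taking this step as the case, 13.3 kcal/mol less 2.5 kcal/mol is 10.8 kcal/mol; in the conductor-like model of toluene the calculation finds 9.4 kcal/mol, a distance of 1.4 kcal/mol, outside the margin; had nothing been taken off, 3.9 kcal/mol would lie between the two.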